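Look at the board, everyone: `CC[CH:5]=[C:2]=O.CC(C)[C:6](C)=[C:8]=O>>CC[C@H:5]1[C:2](=O)[C@:6](C)(C(C)C)[C:8]1=O`. What sits on the reacting atoms? Take the left-hand molecule: C5 bears a hydrogen and an ethyl group, and it is double-bonded to C2, which carries the oxygen. So you have a ketene. The right-hand molecule is a ketene as well: C6 bears a methyl group and an isopropyl group, and it is double-bonded to C8, which again carries an oxygen. Notice the difference between the two substituted ends: C5 has a hydrogen, and C6 has none.

Now compare the two sides of the arrow. What does the product have that the reactants lack? The drawn product holds a ring of four carbons. Which bonds close it? You can read them off the labels: C5-C8 forms, and C2-C6 forms. So each substituted end bonds to the carbonyl carbon of the other molecule: C5 and C6 share no bond in the product, and C2 and C8 share none either. Walk round the ring and you meet C5, C2, C6, C8 and then C5 again. What happens to the carbon-carbon double bonds of the reactants? C5-C2 drops to a single bond, and C6-C8 drops to a single bond. The carbon-oxygen double bonds stand in the product as they stand in the reactants, so C2 and C8 are ketone carbons in the ring, each flanked by C5 and C6. C5 still bears its hydrogen and its ethyl group, C6 still bears its methyl and isopropyl groups, and the product as drawn fixes the configuration at both.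

Energies are electronic, at B3LYP-D3(BJ)/def2-SVP; the barrier is counted from the complex of the two partners; each number in a solvent rests on single points at the gas-phase geometries and is set against the gas phase; 0.5 kcal/mol or less counts as about the same. The calculation finds a barrier of 22.9 kcal/mol in the gas phase. The conductor-like model lowers the barrier by 7.3 kcal/mol in acetonitrile and lowers it by 3.8 kcal/mol in toluene. SMD lowers the barrier by 7.3 kcal/mol in acetonitrile and lowers it by 3.4 kcal/mol in toluene. The conductor-like model and SMD lie within 0.5 kcal/mol of each other in the barrier, for each solvent. The charges are IAO charges. The labelled atoms are C5 and C2 of the ethyl-bearing ketene and C6 and C8 of the other ketene: C5-C8 and C2-C6 form, and C5-C2 and C6-C8 each drop to a single bond. The labelled atoms bear 0.22 e less charge, whatever its sign, at the transition state than at the reactant end of the path. Of every 100 steps computed alike whose labelled atoms bear over 0.10 e less charge, signs aside, at the transition state, acetonitrile in the conductor-like model lowers the barrier in 31, leaves it about the same in 36 and raises it in 33: this step is one of the 31 with the lower barrier; in SMD acetonitrile lowers this step's barrier.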